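What could be seen before any number existed? Only the drawn structures, the list of bonds that change, and the question asked; no length, no energy, no bond order. The reaction is `Fc1cccc([C:9]#[N+:5][O-:4])c1.C[C:7]1=[CH:2]C1>>C[C@@:7]12C[C@@H:2]1[O:4][N:5]=[C:9]2c1cccc(F)c1`, and partner A is `[O-:4][N+:5]#[C:9]c1cccc(F)c1`, which bears O4, N5 and C9, and partner B is `C[C:7]1=[CH:2]C1`, which bears C2 and C7. Read off the drawing, C9-C7 forms and O4-C2 forms, so a five-membered ring closes onto the three-membered ring of partner B. C7 bears the methyl group and C2 bears a hydrogen. C9 bears the fluorophenyl ring.

How did the forecast get from there to its guesses? The forecaster reasoned that opening the double bond of the three-membered ring would release much energy. It reasoned that this release should pull the transition state toward the reactant side, and that the barrier should come out below that of an ordinary alkene with the same dipole. The forecaster thought that the aryl group on C9 would slow attack at that carbon slightly. The forecaster argued that C9 would have to approach the more substituted carbon, while the oxygen would approach the open methine carbon. It therefore expected the carbon-carbon contact to stay long and the oxygen-carbon contact to be the shorter of the two. The forecaster judged that a penalty for attack at the substituted carbon should be added to the barrier.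

What has to be known at the start is whether there is one saddle point to speak of. In the calculation, the path runs in one stage, and the saddle point carries a single imaginary frequency of 422i cm-1. The reacting atoms form a ring of five atoms there.

How long are the new contacts at that point? The optimised structure has C9-C7 at 2.30 Å at the transition state. The forecast of 2.32 Å for C9-C7 was 0.02 Å too long, which counts as a hit. The other contact is O4-C2 at 2.36 Å. On the oxygen end: the forecast of 2.12 Å for O4-C2 was 0.24 Å too short.

A length alone says nothing about how much bonding is present, which calls for a bond order. A word on the measure: the bond orders are of Wiberg's kind, in the IAO basis, at B3LYP-D3(BJ)/def2-SVP. By that measure C9-C7 has made 23% of its change in bond order at the transition state, and O4-C2 has made 19% of its change in bond order. What of the two as a pair? Here the two forming bonds have made 21% of their change in bond order on average. As to where the saddle point lies along the path, the blind forecast that the transition state would be early holds: this is an early transition state.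

What does reaching this geometry cost each molecule? That needs energies, and a convention for them: unless something else is named, an energy here is an electronic energy at ωB97M-V/def2-TZVP on geometries from B3LYP-D3(BJ)/def2-SVP in the gas phase, and a barrier is counted from the complex of the two partners. For the first molecule the bill is 14.8 kcal/mol of electronic energy to distort partner A into its transition-state shape at B3LYP-D3(BJ)/def2-SVP in the gas phase. For the second it is 6.0 kcal/mol of electronic energy to distort partner B into its transition-state shape at B3LYP-D3(BJ)/def2-SVP in the gas phase. Between the two molecules, the electronic distortion energy of partner A at B3LYP-D3(BJ)/def2-SVP in the gas phase, 14.8 kcal/mol, is larger than that of partner B, 6.0 kcal/mol. What do the bent molecules get back from each other? The calculation finds an electronic interaction energy of -13.0 kcal/mol between the two distorted partners at the transition state at B3LYP-D3(BJ)/def2-SVP in the gas phase.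

Where does the path end? The computed answer is a reaction energy of -68.9 kcal/mol in electronic energy between the minima at the two ends of the path at ωB97M-V/def2-TZVP//B3LYP-D3(BJ)/def2-SVP in the gas phase.

How high is the climb, and how much does the answer depend on the functional? With one set of geometries, keeping the structures of the saddle point and of the minima on both sides as B3LYP-D3(BJ)/def2-SVP gave them, the barrier in electronic energy above the complex of the two partners in the gas phase is 13.2 kcal/mol at B3LYP-D3(BJ)/def2-SVP, 18.3 kcal/mol at M06-2X/def2-TZVP, 14.1 kcal/mol at PBE0-D3(BJ)/def2-TZVP, 17.7 kcal/mol at ωB97X-D/def2-TZVP and 15.7 kcal/mol at ωB97M-V/def2-TZVP. For the height of the climb, the blind forecast of 9.0 kcal/mol for the barrier in electronic energy above the complex of the two partners at ωB97M-V/def2-TZVP//B3LYP-D3(BJ)/def2-SVP in the gas phase was 6.7 kcal/mol too low.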